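A pyridine ring and a fused pair of rings meet at one single bond in `c1c(-c2c3[n:10]([n:5]c2)[c:3](-[c:1]2[cH:8]ncc[c:4]2[CH3:2])[cH:7]cc3)cccc1` (molecule A). The fused pair consists of a six-membered ring and a five-membered ring that share a bond between N10 and a carbon atom; the five-membered ring holds N5, bonded to N10, and carries a phenyl group on one of its carbon atoms. The bond C1-C3 joins C1 of the pyridine ring to C3 of the six-membered ring.

Behind both geometries and energies stands a neural network potential, OrbMol v2.

The same arrangement of rings appears in `[c:13]1(C)[c:14]([cH:11]cc(Cl)n1)-[c:17]1[c:15]2c(n(c([n:12]2)CC)[C@@H](CC)C2CC2)nc[cH:18]1` (molecule B). Here C17-C14 joins a six-membered ring of a fused pair to a pyridine ring that carries a chlorine atom on a carbon next to its ring nitrogen. The six-membered ring holds a nitrogen atom of its own, and the five-membered ring holds N12 and a second nitrogen atom. An ethyl group sits on the carbon between those nitrogens, and the second nitrogen bears a stereocentre carrying an ethyl group and a cyclopropyl ring.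

The step, each time, is a biaryl-type turn through the plane. Around C1-C3 of molecule A, C8 bears a hydrogen, C4 bears a methyl group, C7 bears a hydrogen and N10 belongs to a fused ring. Of the four atoms beside the axis of molecule B, C18 bears a hydrogen, C15 belongs to a fused ring, C11 bears a hydrogen and C13 bears a methyl group. At both axes, then, the pyridine side presents a methyl group and a hydrogen, and the fused side presents a hydrogen and a ring-fusion atom. The drawings part at that fusion atom, a bridgehead nitrogen in molecule A and a carbon in molecule B, and at the pyridine nitrogen, which adjoins the hydrogen-bearing C8 in molecule A and the methyl-bearing C13 in molecule B.

Going through the plane brings C4 of molecule A past C7 and C8 past N10. Going through the plane brings C15 of molecule B past C11 and C18 past C13. In both passages the methyl group meets a carbon-hydrogen edge of the fused side, and the pyridine hydrogen meets the fusion atom, behind which lies a ring nitrogen, N5 in molecule A and N12 in molecule B.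

The twist about C1-C3 of molecule A goes from about 65° at the start to 0° at the saddle point and to about 65° at the end. The dihedral angle C4-C1-C3-N10 of molecule A is 180° at the saddle. At the transition state, where C4 of molecule A meets C7, H2···H7 is down to 1.91 Å. At the saddle point, where C8 of molecule A meets N10, H8···N5 is down to 1.98 Å. C1-C3 of molecule A reads 1.50 Å at the saddle point, against 1.48 Å at the start and 1.48 Å at the end. At the saddle point the angle C8-C1-C3 of molecule A comes to 121°; it is 119° at the start and 119° at the end.

The zero is the first minimum, with gas-phase electronic energy. The energy profile gives a barrier of 13.6 kcal/mol for molecule A.

Each barrier comes from one starting conformer only.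

The curve also carries 11.6 kcal/mol for the reverse step of molecule A. The second minimum of molecule A sits 2.0 kcal/mol above the first.

The potential was built to copy ωB97M-V in def2-TZVPD.

The twist about C17-C14 of molecule B moves from about 50° through 0° at the transition state to about 50°. On the edge where C15 of molecule B faces C11, the closest contact at the saddle point is N12···H11 at 2.04 Å. The calculation locates a saddle point 5.4 kcal/mol above the start for molecule B.

Each molecule has one located transition state here, and others may exist.

The end minus the start of molecule B comes to 0.0 kcal/mol, and the two count as level.

The barrier of molecule A is 8.2 kcal/mol higher than that of molecule B.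

Beside the axes stand a bridgehead nitrogen in molecule A and a fusion carbon in molecule B, and the remote groups include a phenyl ring in the one and a chlorine atom in the other.

These are different molecules, so a gap in barrier need not come from the axis alone.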